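Which bonds have to be made and broken in `C[C@@H:9]([CH3:6])[Se@@:1](c1ccc([N+](=O)[O-])cc1)=[O:4]>>C[CH:9]=[CH2:6].O=[N+]([O-])c1ccc([Se:1][OH:4])cc1`? H6-O4 forms, H6-C6 breaks and C9-Se1 breaks: two bonds are lost and one new bond appears.

What is the molecule on the left? It is the single reactant `CC(C)[Se@](=O)c1ccc([N+](=O)[O-])cc1`. Its selenium, Se1, carries three groups as drawn: the oxygen O4, doubly bonded; a phenyl ring with a nitro group para to selenium; and an isopropyl group, joined through its central carbon C9.

What stands at the reacting carbons? Besides Se1, C9 bears one hydrogen, an unlabelled methyl group and C6. C6 is the other methyl group of the isopropyl unit, and H6 is one of its three hydrogens. C6 and C9 are neighbours, and O4 is joined to Se1 alone.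

What comes out on the right? Two molecules appear. One is propene, `[CH2:6]=[CH:9]C`, which holds C9 and C6. The other is the selenenic acid `O=[N+]([O-])c1ccc([Se:1][OH:4])cc1`, which holds Se1, O4 and H6, with the aryl ring still on selenium.

As drawn, from left to right, this step is a selenoxide syn elimination.

How does the change run, atom by atom? H6 passes from C6 to O4 within the one molecule, and C9-Se1 breaks in the same step. C6-C9 rises to a double bond. C9 keeps its hydrogen and its methyl group, and C6 ends as a methylene end with two hydrogens.

What becomes of the selenium side? O4 stays on Se1, drawn singly bonded on the right and now carrying H6. Se1 ends with two groups where it had three: the aryl ring and the hydroxyl oxygen O4.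

What stays as it was? The methyl group on C9, the aryl ring and the nitro group are drawn alike on both sides. The nitro group has a positive nitrogen and a negative oxygen in both structures, and each species is neutral as drawn.

A bond's progress is the share made of its change in Wiberg bond order from end to end of the path; the energies, electronic, in the gas phase, at B3LYP-D3(BJ)/def2-SVP, count from the minimum at the reactant end of the path. 16.7 kcal/mol up to the saddle point, -6.0 kcal/mol from end to end of the path. The saddle point has H6-O4 at 1.35 Å (bond order 0.35), H6-C6 at 1.28 Å (bond order 0.54) and C9-Se1 at 2.56 Å (bond order 0.39).

At the saddle point the three forming and breaking bonds have come 46% of their way on the mean; its class, 78 steps computed alike, has a median of 46%, with eight of ten from 44% to 48%: this step lies inside that span. Up to a reaction energy of -6.5 kcal/mol, their median, these steps make up the more downhill half, with saddle points at a median of 46%; the other half at 47%: within a point of each other: in this class the two halves do not part; this step is of the less downhill half. Its class beside two others computed alike, in the order of their median reaction energies; each gives that median and the median of how far the bonds have come at the saddle points: a 1,3-dipolar cycloaddition of an azomethine ylide to an alkene, 263 steps: -43.1 kcal/mol, 26%; a 1,3-dipolar cycloaddition of a nitrone to an alkene, 407 steps: -20.2 kcal/mol, 39%; this step's class, 78 steps: -6.5 kcal/mol, 46%. Eight of ten or more of the steps of this step's class keep within 2 points of its median; allow for as much on a next step of the class. This step's barrier is better taken from ωB97M-V/def2-TZVP, which on the same geometries gives 25.1 kcal/mol. At ωB97M-V/def2-TZVP the median reaction energy for the 1,3-dipolar cycloaddition of an azomethine ylide to an alkene would be about -52 kcal/mol in place of -43.1 kcal/mol.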